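`O=[CH:1][N:4]1[CH2:9][CH2:5]1`

A formyl group sits on N4, and N4 stands in a three-membered ring with the methylene carbons C5 and C9: `O=[CH:1][N:4]1[CH2:9][CH2:5]1>>O=[CH:1][CH2:5][N:4]=[CH2:9]`. A carbon-carbon bond forms, a carbon-carbon bond breaks, a carbon-nitrogen bond breaks and a carbon-nitrogen single bond becomes a double bond: this step and the other members of its class, steps that start from one molecule, taken from two public data sets and computed anew, share this pattern of bonds. Membership goes by the changing bonds and by which of them share an atom, not by what else the molecule bears; the largest member has 10 non-hydrogen atoms.

What does each reacting atom bear in the reactant? C1 is the formyl carbon: it carries one hydrogen and a double bond to oxygen, and its remaining bond runs to N4. N4 has three single bonds, to C1, C5 and C9, and carries no hydrogen. C5 and C9 each carry two hydrogens. Neither side of the reaction shows a formal charge.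

Which bonds change? Inside the ring, C9-C5 breaks. C1-N4 breaks, and C1-C5 forms, a new bond from the formyl carbon to C5. N4-C9 rises to a double bond. At the saddle point the reacting atoms form a ring of four atoms.

What is new in the product? It is an open chain. C1 now bears C5 in place of N4, C5 stands between C1 and N4, and N4 carries no third group, only C5 and the methylene end C9.

In this class one molecule passes through the saddle point; level, geometries and harmonic frequencies: B3LYP-D3(BJ)/def2-SVP; an ideal gas, 298.15 K, 1 atm; barriers count from the minimum at the reactant end of the path. Three terms lead from the electronic barrier to the free energy of activation: zero-point energy, thermal enthalpy, and minus the temperature times the entropy, each as a change. The electronic barrier of this step, 79.1 kcal/mol, becomes 76.0 kcal/mol in free energy: the correction amounts to -3.1 kcal/mol. Four in five of 151 counted steps of the class show a correction from -4.1 kcal/mol to -1.5 kcal/mol, median -3.0 kcal/mol; this step's correction lies inside that range. The rule to carry over: electronic barrier less 3.0 kcal/mol gives the barrier in free energy, within 1.5 kcal/mol for at least four in five counted steps. Tried on this step: 79.1 kcal/mol with 3.0 kcal/mol taken off comes to 76.1 kcal/mol; the calculation gives 76.0 kcal/mol: 0.1 kcal/mol off, inside the margin.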